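Two bonds to sort out in `C[C:5](=[CH2:6])[CH2:1][O:8][S@@:2](=O)c1ccncc1>>C[C:5]([CH2:6][S:2](=O)(c1ccncc1)=[O:8])=[CH2:1]`: C6-S2 has to form and C1-O8 has to break. As drawn, from left to right, this step is a [2,3] rearrangement of an allyl sulfinate to an allyl sulfone. The sulfur S2 of the reactant is a stereocentre as drawn and carries three groups: a doubly bonded oxygen, a pyridine ring joined through the carbon opposite the ring nitrogen, and the singly bonded O8. O8 links S2 to the allyl part. In that part C1 is a methylene carrying O8, C5 bears a methyl group, and C6 is the methylene end of the C6-C5 double bond. The new sulfur-carbon link goes to that end, C6, and not to C1, the carbon that held the oxygen. The reacting atoms C1, C5, C6, S2 and O8 form a ring of five atoms at the saddle point. In the product, C6 is a methylene between C5 and S2, C6-C5 drops to a single bond, and C5-C1 rises to a double bond, with C1 now the methylene end of the alkene. O8-S2 rises to a double bond, and S2 bears two doubly bonded oxygens, C6 and the pyridine ring. Electronic energies in the gas phase, barriers from the reactant at its lowest located minimum; both levels on geometries from B3LYP-D3(BJ)/def2-SVP. This step's barrier reads 35.5 kcal/mol at B3LYP/def2-SVP and 36.2 kcal/mol at B3LYP-D3(BJ)/def2-SVP, a move by +0.7 kcal/mol. In its class 98 steps are computed alike, median move -1.2 kcal/mol; eight of ten of those steps lie between -2.2 kcal/mol and +0.3 kcal/mol: this step lies over the upper end of that span. In size the class's median move, -1.2 kcal/mol, stays under the allowance, so the allowance matters more; on a next step computed alike the B3LYP/def2-SVP barrier and the class's median together estimate the barrier that B3LYP-D3(BJ)/def2-SVP would give, allowance 1.5 kcal/mol: in the class itself that held for eight of ten or more of the steps. If nothing is added, this step's barrier at B3LYP/def2-SVP is 0.7 kcal/mol off the one at B3LYP-D3(BJ)/def2-SVP; the class's median added gives a sum of 34.3 kcal/mol, 1.9 kcal/mol away: outside the allowance; here the barrier at B3LYP/def2-SVP taken as it is lies nearer than the sum. This step does not belong to the 98 steps counted.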